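In `c12c3c(sc1c(Br)ccc2)[c:4]([O-:3])nn1c3nnc1.[CH2:6](C=C)[Br:2]>>n1n2c(c3c([c:4]1[O:3][CH2:6]C=C)sc1c(Br)cccc31)nnc2.[Br-:2]` one bond has to be made, O3-C6, and one has to be broken, C6-Br2. What happens here is a displacement of halide from an alkyl halide by an aryloxide. In the substrate O3 carries the negative formal charge and is bonded to the ring carbon C4; in the allyl bromide C6 is the methylene carbon that bears Br2 and stands next to the vinyl group. In the products O3 is bonded to both C4 and C6, and Br2 is a bromide ion with the negative charge. The other bromine atom of the substrate, on its fused ring system, appears unchanged on both sides.

How high is the barrier at the saddle point of this step? Is that one number or several, and what separates them? How far does it depend on the kind of energy, and how far on the zero of the count?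

Throughout, the scale is gas-phase electronic energy, from the isolated molecules, if nothing else is said. Both geometries and energies were produced by the neural network potential OrbMol v2. The calculation gives the step a 5.5 kcal/mol barrier, in electronic energy, above the isolated molecules. A single initial conformer underlies the barrier.

What does the same saddle point cost in free energy? The treatment of low modes after Grimme places the entropy of each vibration between that of a harmonic oscillator and that of a free rotor, the softer the vibration the closer to the rotor, while zero-point energy and enthalpy stay harmonic. The barrier from the isolated molecules goes up by 13.4 kcal/mol as free energy (1 atm, 298 K, low modes after Grimme) is used instead of electronic energy. Quoted in this kind of energy, this step has an 18.9 kcal/mol barrier, in free energy, above the separated molecules.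

Then the zero of the count. Two partners meet here, and a count can begin with them separated or with the pair they form as a bound minimum of its own. Counting from the complex of the two partners instead of the separated molecules puts 11.6 kcal/mol on the electronic barrier. This second count gives the step a 17.1 kcal/mol barrier, in electronic energy, above the partners' complex. In free energy it gives a 17.4 kcal/mol barrier, in free energy, above the complex of both partners. The potential was trained to match ωB97M-V with def2-TZVPD.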